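Problem as set: acetic acid and pyrrolidine are taken to a single open-chain product, `C[C:5](O)=[O:1].C1C[CH2:4][CH2:8][NH:7]1>>C[C:5](O)([OH:1])[CH2:4]CC[N:7]=[CH2:8]`. How high is the barrier of this step, and what is its reaction energy? The convention for the answer: the level is B3LYP-D3/TZVP in the gas phase and the energies are given in electronic energy, unless something else is named; a barrier is counted from the separate reactants, each as the data set optimised it on its own. The RGD1 data set reports no path followed from this saddle point at a DFT level; it assigned the saddle point to this reaction with a trained classifier; the energies, at B3LYP-D3/TZVP, are the set's own, and the bond orders and charges are ours, at B3LYP-D3(BJ)/def2-SVP on the set's geometries.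

Solution. I read the structures before touching any number. In the reactants, C5 is the carbonyl carbon of the acid, double-bonded to O1 and carrying a methyl group and a hydroxyl group. In the amine, N7 carries H7 and is bonded to the ring methylene C8, which is bonded to the next ring methylene C4. In the product, C5 has four single bonds: to the methyl group, to the old hydroxyl group, to O1 and to C4. O1 carries the former H7 there. The five-membered ring is open, and N7 and C8 share a double bond, with C8 as a terminal methylene.

That fixes the list. C5-C4 forms and O1-H7 forms. C4-C8 breaks and N7-H7 breaks. C8-N7 rises to a double bond and C5-O1 drops to a single bond. Going round, C5, O1, H7, N7, C8 and C4 make a ring of six reacting atoms at the transition state.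

What would one say about the height from the structures alone? The forecaster reasoned that a saturated carbon-carbon bond of the ring has to be given up with nothing conjugated to assist it. It thought that the new imine would be the only compensation, and that the attacking alkyl carbon could not stabilise negative charge. The forecaster judged the product to offer no real pull either, so it expected a barrier of the kind seen for insertions into unactivated alkanes.

For this step the calculation gives a barrier in electronic energy at B3LYP-D3/TZVP in the gas phase (above the separate reactants, each as the data set optimised it on its own) that comes to 64.7 kcal/mol. On the height: the blind forecast of 72.0 kcal/mol for the barrier in electronic energy at B3LYP-D3/TZVP in the gas phase (above the separate reactants, each as the data set optimised it on its own) lies 7.3 kcal/mol over the calculated value. Comparing the two sides, the calculation gives a 1.8 kcal/mol reaction energy in electronic energy at B3LYP-D3/TZVP in the gas phase (between the molecules of the two sides, each as the data set optimised it on its own). For the back reaction it gives a 62.9 kcal/mol reverse barrier in electronic energy at B3LYP-D3/TZVP in the gas phase (above the product as the data set optimised it on its own).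

Next question: what does the six-membered ring look like at the saddle point? The forecaster expected the new carbon-carbon contact to be long and only partly made, since it pictured the carbonyl carbon as still largely planar while the ring bond stretches. It also thought that the hydrogen transfer would run ahead of the carbon reorganisation, so the hydrogen should sit roughly between nitrogen and oxygen.

The geometry from the calculation shows lengths of 2.16 Å for C5-C4 and 1.66 Å for O1-H7 and 2.52 Å for C4-C8 and 1.05 Å for N7-H7 at the transition state. On the carbon-carbon contact: the forecast of 2.20 Å for C5-C4 is 0.04 Å longer than the calculated value and counts as a hit. On the oxygen-hydrogen contact: the forecast of 1.30 Å for O1-H7 is 0.36 Å shorter than the calculated value.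

How far has each bond changed in that one picture? A note for myself on definitions: charges are IAO charges and bond orders are Wiberg bond orders in the IAO basis, at B3LYP-D3(BJ)/def2-SVP on the data set's geometries. For the two carbon-carbon bonds: C4-C8 stands at 75% of its change in bond order at the transition state, and C5-C4 stands at 48% of its change in bond order. For the two bonds to H7: N7-H7 stands at 22% of its change in bond order, and O1-H7 stands at 17% of its change in bond order. Setting the ring bond against the proton: at the transition state, N7-H7 is less advanced than C4-C8. The forecaster's guess that the hydrogen transfer would run ahead of the carbon reorganisation did not hold. The two bonds that only change order show a bond order of 1.58 for C8-N7 at the transition state and a bond order of 1.45 for C5-O1. Where does the charge sit on the carbon skeleton? The calculation gives a charge of -0.42 e on C4 and a charge of 0.46 e on C5. As an overall measure it gives a synchronicity of 0.65 at the transition state, and the saddle point is central.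

The answer: a barrier of 64.7 kcal/mol in electronic energy at B3LYP-D3/TZVP in the gas phase (above the separate reactants, each as the data set optimised it on its own); a reaction energy of 1.8 kcal/mol in electronic energy at B3LYP-D3/TZVP in the gas phase (between the molecules of the two sides, each as the data set optimised it on its own). A second calculation, at the more reliable ωB97M-V/def2-TZVP//B3LYP-D3(BJ)/def2-SVP and with each molecule at its lowest located minimum, gives this step a forward barrier of 78.5 kcal/mol.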